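The two reactants, `C=[C:8]([CH2:4]C)[C:1](C)(C)[CH:3]=O` and `C=[C:8]([CH2:4]C)[CH:1](C)[CH:3]=O`, share one skeleton. C1 is bonded to the aldehyde carbon C3 and to the alkene carbon C8, and C8 carries the ethyl group through its methylene carbon C4. In the labelled form the step reads `C=[C:8]([CH2:4]C)[C:1](C)(C)[CH:3]=O>>C=[C:8]=[C:1](C)C.C[CH2:4][CH:3]=O` for the methyl member and `C=[C:8]([CH2:4]C)[CH:1](C)[CH:3]=O>>C=[C:8]=[CH:1]C.C[CH2:4][CH:3]=O` for the hydrogen member. Between reactant and products C1-C3 breaks, C4-C8 breaks, and C4-C3 forms. The products are propanal, `C[CH2:4][CH:3]=O`, and an allene, `C=[C:8]=[C:1](C)C` or `C=[C:8]=[CH:1]C`, in which C8 is the central carbon and C1 one terminus. The reacting atoms C4, C8, C1 and C3 form a ring of four atoms at the transition state.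

The one change sits on C1 itself, an atom that parts with a bond. The methyl member has two methyl groups on C1, and the hydrogen member has one methyl group and one hydrogen there.

The forecaster reasoned that a quaternary C1 would be relieved when its bond to the aldehyde carbon gives way, and that this relief should begin at the saddle point as C1 flattens. It reasoned further that C1 would change from tetrahedral to trigonal while building a double bond to C8. Alkyl groups on such a centre were expected to stabilise the developing double bond and any radical-like or cationic character. Two methyl groups should do this better than one methyl group and one hydrogen. The forecaster thought that the allene terminus would also prefer alkyl substitution, and that the extra methyl group would not hinder the approach of C4 to C3. The methyl member was expected to have the lower barrier.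

On the convention for energies: unless something else is named, an energy here is an electronic energy at B3LYP-D3/TZVP in the gas phase, and a barrier is counted from the reactant as the data set optimised it on its own. The energies are the RGD1 data set's own, at B3LYP-D3/TZVP; the set assigned each saddle point to its reaction with a trained classifier and reports no path followed from any of them at a DFT level; bond orders and charges are ours, at B3LYP-D3(BJ)/def2-SVP on the data set's geometries. On which barrier stands where: the blind forecast that the methyl member would have the lower barrier holds: the barrier in electronic energy at B3LYP-D3/TZVP in the gas phase (above the reactant as the data set optimised it on its own) for the hydrogen member, 99.8 kcal/mol, is higher than that for the methyl member, 96.5 kcal/mol. For the size of the difference, the blind forecast of 3.0 kcal/mol for the gap by which the methyl member would lie below the other, both barriers taken in electronic energy at B3LYP-D3/TZVP in the gas phase (above the reactant as the data set optimised it on its own), came out 0.3 kcal/mol too small, which counts as a hit. Stated from one member to the other, the barrier in electronic energy at B3LYP-D3/TZVP in the gas phase (above the reactant as the data set optimised it on its own) of the methyl member lies 3.3 kcal/mol below that of the hydrogen member.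

The transition states come next, and the charges are IAO charges and the bond orders are of Wiberg's kind, in the IAO basis, at B3LYP-D3(BJ)/def2-SVP on the data set's geometries. The changed group stands on C1. The bond to ask about at once is C1-C3. In the methyl member, at the transition state of the methyl member, C4-C3 is further along than C1-C3, and at the transition state of the methyl member, C1-C3 is less advanced than C4-C8. In the hydrogen member, at the transition state of the hydrogen member, C4-C3 is further along than C1-C3, and at the transition state of the hydrogen member, C1-C3 is less advanced than C4-C8. On the position of the saddle point, the transition state is central in both members. Set side by side, the two members are about the same in the share of its change in bond order that C4-C3 has made, the share of its change in bond order that C1-C3 has made, the share of its change in bond order that C4-C8 has made, the charge on C3, the charge on C8 and the charge on C4, all at the transition state. The substituted carbon itself remains: the charge on C1 at the transition state of the methyl member, -0.02 e, is more positive than that at the transition state of the hydrogen member, -0.17 e. For the two product sides, the reaction energy in electronic energy at B3LYP-D3/TZVP in the gas phase (between the molecules of the two sides, each as the data set optimised it on its own) for the methyl member, 26.2 kcal/mol, is lower than that for the hydrogen member, 29.3 kcal/mol.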